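The ring to start from is the one the reacting atoms form at the saddle point, six atoms in a chair, and the step that holds it is `C1CC([C:5]([CH2:2][CH2:1][CH:3]=[CH2:7])=[CH2:8])C1>>C1CC([C:5](=[CH2:2])[CH2:8][CH2:7][CH:3]=[CH2:1])C1`.

Take the left side. C5 carries three things: a four-membered ring, a double bond to the methylene end C8, and a single bond to C2. From C2 the chain runs through C1 to C3, and C3 is double-bonded to the other methylene end, C7. The two double bonds therefore stand at either end of a saturated link of two carbons, C2 and C1. Counting along the chain gives C8, C5, C2, C1, C3, C7: six carbons, and these are the six of the ring at the saddle point. On the left, the chain ends C8 and C7 have no bond to each other.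

Now the right side. C5 still bears the four-membered ring, but its double bond now goes to C2, which is the methylene end here, and a single bond goes to C8. C8 is joined to C7, C7 to C3, and C3 is double-bonded to C1, the new methylene end.

Reading the two sides against each other gives the changes. C7-C8 forms and C1-C2 breaks. C3-C1 rises to a double bond and C2-C5 rises to a double bond. C7-C3 drops to a single bond and C5-C8 drops to a single bond. This is the bond pattern of a Cope rearrangement. Strip the labels and the two sides are one compound, `C=CCCC(=C)C1CCC1`: C8 takes over the part of C2, and C7 the part of C1.

What remains to ask is how high the barrier of this one chair saddle point is.

Each number in a solvent rests on single points at the gas-phase geometries, in electronic energy at B3LYP-D3(BJ)/def2-SVP, and is set against the gas phase; the barrier is counted from the minimum at the reactant end of the path; up to 0.5 kcal/mol counts as about the same.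

The calculation gives a barrier of 32.9 kcal/mol in the gas phase for this step.

C8 and C7 are the atoms that bond here, and C2 and C1 are the atoms that part.

With the conductor-like model, acetonitrile raises the barrier by 0.3 kcal/mol; toluene raises it by 0.2 kcal/mol: both count as about the same as in the gas phase.

With SMD, acetonitrile leaves the barrier unchanged to the tenth of a kcal/mol; toluene lowers it by 0.2 kcal/mol: both count as about the same as in the gas phase.

The four-membered ring on C5 keeps all its bonds in this step.

For each solvent the two continuum models, the conductor-like one and SMD, give barriers within 0.5 kcal/mol of each other.

Charges are IAO charges.

The labelled atoms are the six carbons of the chain as drawn, C8, C5, C2, C1, C3 and C7, and at them C7-C8 forms, C1-C2 breaks, C3-C1 and C2-C5 rise to double bonds, and C7-C3 and C5-C8 drop to single bonds.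

At the transition state the labelled atoms bear about as much charge, signs aside, as at the reactant end of the path.

Take 100 steps computed alike whose labelled atoms bear about as much charge, signs aside, at the transition state: acetonitrile in the conductor-like model lowers the barrier in 51 of them, leaves it about the same in 33 and raises it in 16; this step is among the 33 with about the same barrier; in SMD acetonitrile leaves this step's barrier about the same.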